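Read as drawn, the diene `[CH2:9]=[CH:7][C:1](=[CH2:8])C` runs through C8, C1, C7 and C9, with a methyl group on C1 and only hydrogens on the end carbons C8 and C9. The partner `CO/[CH:3]=[CH:6]/C#N` carries a methoxy group on C3 and a cyano group on C6. C9-C3 forms at the methoxy-bearing carbon, and C8-C6 forms at the cyano-bearing carbon. C7-C1 rises to a double bond, while C9-C7, C1-C8 and C3-C6 each drop to a single bond. The product ring holds six carbons, with the methoxy and cyano groups on neighbouring ring atoms.

The step drawn here, read from left to right, is a Diels-Alder reaction.

The forecaster reasoned that the cyano group would lower the empty orbital of the alkene and that the methoxy group would counteract this. It judged the net activation of the alkene to be moderate. The methyl group on C1 was expected to help slightly. The forecaster concluded that the mixed substitution and the neighbouring substituents would push the barrier upward. The forecaster reasoned that exchanging two pi bonds for two sigma bonds would be strongly exothermic. It expected the adjacent substituents on the ring to give a little of that energy back.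

For what follows, barriers are counted from the separated molecules; unless something else is named they are given in electronic energy, in the gas phase, at ωB97M-V/def2-TZVP//B3LYP-D3(BJ)/def2-SVP. The saddle point in the calculation is endo, and the reacting atoms form a ring of six atoms there. The climb to it is a barrier in electronic energy above the separated molecules at ωB97M-V/def2-TZVP//B3LYP-D3(BJ)/def2-SVP in the gas phase that comes to 27.8 kcal/mol. The blind forecast of 23.0 kcal/mol for the barrier in electronic energy above the separated molecules at ωB97M-V/def2-TZVP//B3LYP-D3(BJ)/def2-SVP in the gas phase came out 4.8 kcal/mol too low. The overall step has a reaction energy of -41.5 kcal/mol in electronic energy between the separate, relaxed molecules of the two sides at ωB97M-V/def2-TZVP//B3LYP-D3(BJ)/def2-SVP in the gas phase. The blind forecast of -38.0 kcal/mol for the reaction energy in electronic energy between the separate, relaxed molecules of the two sides at ωB97M-V/def2-TZVP//B3LYP-D3(BJ)/def2-SVP in the gas phase came out 3.5 kcal/mol too high.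

The electronic barrier is one way of quoting this saddle point. Including zero-point energy, the step shows a barrier in electronic energy with zero-point energy above the separated molecules at ωB97M-V/def2-TZVP//B3LYP-D3(BJ)/def2-SVP in the gas phase that comes to 28.9 kcal/mol. The enthalpy of activation is the enthalpy of the saddle point minus that of the separated molecules, which includes zero-point energy, thermal energy and the pressure-volume term. Next comes a barrier in enthalpy above the separated molecules at ωB97M-V/def2-TZVP//B3LYP-D3(BJ)/def2-SVP in the gas phase that comes to 28.2 kcal/mol. The free-energy picture opens with a barrier in free energy (harmonic, 1 atm) above the separated molecules at ωB97M-V/def2-TZVP//B3LYP-D3(BJ)/def2-SVP in the gas phase that comes to 41.7 kcal/mol. The other treatment of the low modes gives a barrier in free energy (low modes after Grimme, 1 atm) above the separated molecules at ωB97M-V/def2-TZVP//B3LYP-D3(BJ)/def2-SVP in the gas phase that comes to 42.3 kcal/mol. A change of standard state gives a barrier in free energy (harmonic, 1 M) above the separated molecules at ωB97M-V/def2-TZVP//B3LYP-D3(BJ)/def2-SVP in the gas phase that comes to 39.9 kcal/mol. Both changes at once give a barrier in free energy (low modes after Grimme, 1 M) above the separated molecules at ωB97M-V/def2-TZVP//B3LYP-D3(BJ)/def2-SVP in the gas phase that comes to 40.4 kcal/mol.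

The geometries can also be kept while the level of theory is changed: the barrier in electronic energy above the separated molecules in the gas phase, always with the saddle point and the minima on both sides as optimised at B3LYP-D3(BJ)/def2-SVP, comes to 21.0 kcal/mol at B3LYP-D3(BJ)/def2-SVP, 25.0 kcal/mol at M06-2X/6-311+G(d,p), 23.1 kcal/mol at M06-2X/6-31G(d), 28.8 kcal/mol at ωB97X-D/def2-TZVP and 27.8 kcal/mol at ωB97M-V/def2-TZVP. In electronic energy in the gas phase, the change from B3LYP-D3(BJ)/def2-SVP to M06-2X/6-31G(d)//B3LYP-D3(BJ)/def2-SVP raises the barrier, counted from the separated molecules, by 2.1 kcal/mol. Likewise, in electronic energy in the gas phase, the change from B3LYP-D3(BJ)/def2-SVP to M06-2X/6-311+G(d,p)//B3LYP-D3(BJ)/def2-SVP raises the barrier, counted from the separated molecules, by 3.9 kcal/mol. In the same way, in electronic energy in the gas phase, the change from B3LYP-D3(BJ)/def2-SVP to ωB97X-D/def2-TZVP//B3LYP-D3(BJ)/def2-SVP raises the barrier, counted from the separated molecules, by 7.8 kcal/mol.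

The continuum models remain. For acetonitrile, going from the gas phase to a conductor-like polarizable continuum model of acetonitrile at B3LYP-D3(BJ)/def2-SVP, in electronic energy, raises the barrier, counted from the separated molecules, by 1.1 kcal/mol, and going from the gas phase to the SMD (solvation model based on density) continuum model of acetonitrile at B3LYP-D3(BJ)/def2-SVP, in electronic energy, moves the barrier, counted from the separated molecules, by 0.6 kcal/mol, which counts as about the same. For toluene, going from the gas phase to a conductor-like polarizable continuum model of toluene at B3LYP-D3(BJ)/def2-SVP, in electronic energy, moves the barrier, counted from the separated molecules, by 0.7 kcal/mol, which counts as about the same, and going from the gas phase to the SMD (solvation model based on density) continuum model of toluene at B3LYP-D3(BJ)/def2-SVP, in electronic energy, moves the barrier, counted from the separated molecules, by 0.7 kcal/mol, which counts as about the same.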